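`C[C:1]1(C)[C:6](=O)[O:7][C@@H:3]1CC#N`

The bonds at issue are C1-C6 and C3-O7, in the step `C[C:1]1(C)[C:6](=O)[O:7][C@@H:3]1CC#N>>C[C:1](C)=[CH:3]CC#N.O=[C:6]=[O:7]`. As drawn, from left to right, this step is a loss of carbon dioxide from a beta-lactone ([2+2] cycloreversion to an alkene). The reactant holds a four-membered ring of three carbons and one oxygen. Within that ring, C1 is joined to C6 and to C3, C6 is joined to O7, and O7 is joined to C3. C6 also carries a doubly bonded oxygen outside the ring and is the carbonyl carbon of the cyclic ester. C1 bears two methyl groups and no hydrogen. C3 bears one hydrogen and a cyanomethyl group, and it is the one stereocentre drawn in the reactant. Two separate molecules stand on the product side. One is an open-chain alkene with a cyano group, `C[C:1](C)=[CH:3]CC#N`, and the other is carbon dioxide, `O=[C:6]=[O:7]`. C1-C6 and C3-O7 both break, and no pair of atoms unbonded in the reactant is bonded in the products. C1-C3 rises to a double bond. O7-C6 rises to a double bond, and C6 is then the central carbon of carbon dioxide, bonded to two oxygens. The stereocentre drawn at C3 is gone in the alkene. The geometries come from B3LYP-D3(BJ)/def2-SVP and stay the same at both levels; all energies are electronic energies in the gas phase; each reaction energy is taken between the separate, relaxed molecules of the two sides. The reaction energy of this step is -14.4 kcal/mol at B3LYP/def2-SVP, -9.1 kcal/mol at B3LYP-D3(BJ)/def2-SVP; the shift is +5.3 kcal/mol. Over 172 counted steps of this class, the same change of level shifts the reaction energy by +4.2 kcal/mol in the median, by +3.4 kcal/mol to +4.8 kcal/mol in eight of ten; among those counted, this step lies over that span. As to a further step of the class, add 4.2 kcal/mol to its reaction energy at B3LYP/def2-SVP to estimate the one at B3LYP-D3(BJ)/def2-SVP, give or take 0.8 kcal/mol, that span's farthest reach from its median; the margin is on the shift between the two levels alone, not on how accurate either level is. For this step the rule yields -14.4 kcal/mol plus 4.2 kcal/mol, that is -10.2 kcal/mol, against -9.1 kcal/mol at B3LYP-D3(BJ)/def2-SVP, a gap of 1.1 kcal/mol, outside the margin.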